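Carbene step, notes for later. The drawing: `CC(=O)OCC[C:6][O:1]C.C[SiH3:2]>>CC(=O)OCC[C@@H:6]([O:1]C)[SiH2:2]C`. A methoxy group sits right on C6, through O1, and a methyl group sits on Si2. The step drawn here, read from left to right, is an insertion of a singlet carbene into the Si-H bond of a hydrosilane.

The left side has two molecules. The carbene is `C[O:1][C:6]CCOC(C)=O`, with C6 as its carbene carbon, drawn with two bonds and carrying no hydrogen. Two methylene groups lie between C6 and the alkyl-side oxygen of an acetate ester. The hydrosilane is `C[SiH3:2]`, methylsilane, with three hydrogens on Si2, and H2 is the one of these that takes part. The right side has one molecule, `CO[C@H](CCOC(C)=O)[SiH2]C`, a methoxy-substituted alkylsilane that carries the same acetate ester at the far end of its chain.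

Two bonds are new on the product side: C6-Si2 and C6-H2. Both are at C6, which has four bonds in the product. One bond is gone: Si2-H2 breaks. H2 is bonded to Si2 on the left and to C6 on the right. Si2 has four bonds on both sides, with C6 standing where H2 stood, and two hydrogens remain on it. No formal charge appears anywhere in the drawing. C6 is drawn as a stereocentre in the product, with one configuration specified.

The level is B3LYP-D3(BJ)/def2-SVP in the gas phase, for geometries and harmonic frequencies too; in this class two molecules become one; a reaction energy here is the product side's energy less the reactant side's, taken between the separate, relaxed molecules of the two sides; free energies are for ideal gases at 298.15 K, each species at 1 atm; the entropy term of a correction is minus that temperature times the change of entropy, so a loss of entropy gives it a plus sign. The electronic reaction energy of this step, -69.0 kcal/mol, becomes -52.5 kcal/mol in free energy: the correction amounts to +16.5 kcal/mol. The entropy term alone comes to +12.3 kcal/mol: the product is one molecule where two moved and turned freely, and that motion is now vibration; the remaining +4.2 kcal/mol of the correction comes from zero-point energy and thermal enthalpy. Taking every class together, over 30,148 computed steps in which two molecules become one, none larger than 28 non-hydrogen atoms, the corrections have their median at +18.1 kcal/mol; +16.0 kcal/mol to +19.8 kcal/mol holds four in five; without a class to go by, the rule by the count of molecules gives the estimate: the electronic reaction energy plus 18.1 kcal/mol, with a margin of 2.1 kcal/mol. That margin comes from the classes counted, most of them cycloadditions, and does not hold for every class: many steps that join two molecules add only about 15 kcal/mol. In this one class 41 steps are counted: median correction +16.6 kcal/mol, four fifths of them between +15.4 kcal/mol and +18.3 kcal/mol; this step's own correction lies inside that range. To estimate the reaction energy in free energy of a further step of this class, add 16.6 kcal/mol to its electronic reaction energy and allow a margin of 1.7 kcal/mol, that range's farthest reach from its median, which covers at least four in five of the counted steps; the margins told here describe the correction's spread, not the reaction energy's accuracy. For this step the count of molecules alone leads to -50.9 kcal/mol, the calculation to -52.5 kcal/mol: a gap of 1.6 kcal/mol, inside the count's margin of 2.1 kcal/mol. The class's rule on this step: -69.0 kcal/mol plus 16.6 kcal/mol gives -52.4 kcal/mol, which lies 0.1 kcal/mol from the computed -52.5 kcal/mol, inside the class's margin of 1.7 kcal/mol; here the class's rule comes nearer.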